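`C[S@:6](=[N:8]S(=O)(=O)c1ccco1)[C:2](C)(C)[CH3:4]`

Notes to self, reading the drawing. S6 carries a methyl group, a tert-butyl group bound through C2, and N8, drawn with a double bond. N8 also bears a sulfonyl group, whose sulfur is attached to a furan ring. C4 is one of the three methyl carbons of the tert-butyl group, and H4 is one of the hydrogens on C4. The reaction as drawn: `C[S@:6](=[N:8]S(=O)(=O)c1ccco1)[C:2](C)(C)[CH3:4]>>C[S:6][NH:8]S(=O)(=O)c1ccco1.C[C:2](C)=[CH2:4]`. As drawn, from left to right, this step is a syn elimination of a sulfilimine over five centres, the nitrogen taking the beta hydrogen, giving an alkene and a sulfenamide.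

The left side is one molecule, the sulfilimine `C[S@:6](=[N:8]S(=O)(=O)c1ccco1)[C:2](C)(C)[CH3:4]`, drawn with a defined configuration at S6. The right side is two molecules, the sulfenamide `C[S:6][NH:8]S(=O)(=O)c1ccco1` and the alkene `[CH2:4]=[C:2](C)C`. New on the product side is H4-N8: H4 passes from C4 to N8, and H4-C4 breaks. C2-S6 breaks as well, and this cuts the tert-butyl carbon skeleton away from sulfur. C4-C2 rises to a double bond, which gives the alkene a methylene end at C4 and two methyl groups on C2. In the sulfenamide, S6 has two neighbours, a methyl group and N8, and it carries no configuration mark. The link between sulfur and nitrogen is drawn double on the left and single on the right. N8 there has the sulfonyl group and the former H4 as its other two partners, so the nitrogen of the product is an N-H centre attached to sulfur on both sides, one sulfur being S6 and the other that of the sulfonyl group.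

Both levels are run on one set of geometries, from B3LYP-D3(BJ)/def2-SVP; all energies are electronic energies in the gas phase; a reaction energy is the difference between the separate, relaxed molecules of the two sides. This step's reaction energy is 0.2 kcal/mol at B3LYP-D3(BJ)/def2-SVP and 2.9 kcal/mol at B3LYP-D3(BJ)/def2-TZVP; that is a shift of +2.7 kcal/mol. In this class, with 95 steps counted, the median shift is +3.6 kcal/mol and eight of ten fall between +2.5 kcal/mol and +4.8 kcal/mol; this step, one of those counted, lies inside that span. As to a further step of the class, the reaction energy at B3LYP-D3(BJ)/def2-TZVP is estimated as the one at B3LYP-D3(BJ)/def2-SVP plus 3.6 kcal/mol, give or take 1.2 kcal/mol (how far that span reaches from its median); it is the shift's spread that the margin measures: how near either level comes to the true value is another matter. This step by the rule: 0.2 kcal/mol plus 3.6 kcal/mol comes to 3.8 kcal/mol, against 2.9 kcal/mol at B3LYP-D3(BJ)/def2-TZVP; the difference, 0.9 kcal/mol, is inside the margin; without the median shift the two values lie 2.7 kcal/mol apart.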